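Start with what sits on the reacting atoms. In `C[C:7](C)=[S+:6][O-:3]`, C7 carries two methyl groups and a double bond to S6, and S6 carries O3; the formal charges are positive on S6 and negative on O3. In `C[C:8]#[C:4]c1ccccc1Cl`, the triple bond runs from C8, which carries a methyl group, to C4, which carries a benzene ring with a chlorine on the ring carbon next to the point of attachment.

The step as drawn is `C[C:7](C)=[S+:6][O-:3].C[C:8]#[C:4]c1ccccc1Cl>>C[C:7]1(C)[S:6][O:3][C:8](C)=[C:4]1c1ccccc1Cl`.

The step drawn here, read from left to right, is a 1,3-dipolar cycloaddition of a sulfine (a thiocarbonyl oxide) to an alkyne.

Two bonds form, C7-C4 and O3-C8. The carbon with two methyl groups thus joins the carbon with the chlorinated ring, and the oxygen joins the carbon with the methyl group. C7-S6 drops to a single bond, and C4-C8 is drawn as a double bond in the product, which holds a five-membered ring of C7, S6, O3, C8 and C4. At the saddle point the reacting atoms form a ring of five atoms.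

How high is the pass to this ring? And how much does that number depend on the level used to price it?

The level is B3LYP-D3(BJ)/def2-SVP in the gas phase and the energies are given in electronic energy, unless something else is named; a barrier is counted from the separated molecules. The saddle point and the minima on both sides were optimised at B3LYP-D3(BJ)/def2-SVP, and every other level here is a single point on those geometries.

Begin with the correction that stands in the name of that level: at B3LYP-D3(BJ)/def2-SVP, in electronic energy, the D3(BJ) dispersion term lowers the barrier, counted from the separated molecules, by 12.8 kcal/mol. Next comes a change of both functional and basis set: in electronic energy in the gas phase, the change from B3LYP-D3(BJ)/def2-SVP to M06-2X/6-31G(d)//B3LYP-D3(BJ)/def2-SVP raises the barrier, counted from the separated molecules, by 3.7 kcal/mol. Then comes another such pair: in electronic energy in the gas phase, the change from B3LYP-D3(BJ)/def2-SVP to ωB97X-D/def2-TZVP//B3LYP-D3(BJ)/def2-SVP raises the barrier, counted from the separated molecules, by 14.5 kcal/mol.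

What are the barriers themselves? On the geometries optimised at B3LYP-D3(BJ)/def2-SVP, the saddle point's and those of the minima on both sides, the barrier in electronic energy above the separated molecules in the gas phase comes to 10.9 kcal/mol at B3LYP-D3(BJ)/def2-SVP, 23.7 kcal/mol at B3LYP/def2-SVP, 14.6 kcal/mol at M06-2X/6-31G(d) and 25.4 kcal/mol at ωB97X-D/def2-TZVP.

Now the reaction energies, level by level in the same order. The step as drawn carries a reaction energy of -57.7 kcal/mol in electronic energy between the separate, relaxed molecules of the two sides at B3LYP-D3(BJ)/def2-SVP in the gas phase. Next comes a reaction energy of -45.2 kcal/mol in electronic energy between the separate, relaxed molecules of the two sides at B3LYP/def2-SVP//B3LYP-D3(BJ)/def2-SVP in the gas phase. The calculation then has a reaction energy of -61.9 kcal/mol in electronic energy between the separate, relaxed molecules of the two sides at M06-2X/6-31G(d)//B3LYP-D3(BJ)/def2-SVP in the gas phase. The series ends with a reaction energy of -44.3 kcal/mol in electronic energy between the separate, relaxed molecules of the two sides at ωB97X-D/def2-TZVP//B3LYP-D3(BJ)/def2-SVP in the gas phase.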